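Notes to self on the formaldehyde insertion. What the forecaster could see: the drawn structures, the list of bonds that change, the level and the medium. What it could not see: any energy, any length, any bond order from the calculation.

The structures themselves are `C=O` and `[H]/N=C(\N)OCC` on the reactant side and one molecule, `[H]/N=C(\N)OCOCC`, on the product side; with labels, `[O:5]=[CH2:8].[H]/N=[C:4](\N)[O:1]CC>>[H]/N=[C:4](\N)[O:5][CH2:8][O:1]CC`. In the reactant O1 carries the ethyl group and is bonded to C4, which also bears the imine nitrogen and the amino group. In the product the formaldehyde unit sits between them. C8-O1 forms, C4-O5 forms, C4-O1 breaks. The carbonyl bond C8-O5 drops to a single bond. The four reacting atoms C4, O1, C8 and O5 make a ring of four at the transition state.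

The reasoning toward the barrier went like this. The forecaster reasoned that a four-centre exchange is electronically poor, so the barrier should be large. It reasoned that the two nitrogens on C4 could push electron density into C4 as the bond to O1 lengthens. The transition state was therefore expected to carry ionic character, with C4 cation-like and O1 alkoxide-like. The forecaster thought that this same O1 would close readily on the small electrophile at C8. It also reasoned that the carbonyl oxygen should be a weak nucleophile with poor overlap in the ring, and that no solvent would be there to help the charge separation. The forecaster concluded that the help from nitrogen would temper the barrier only in part.

On geometry, the forecaster argued that bond making and bond breaking at C4 would be balanced, so both carbon-oxygen bonds to C4 should be partial in the same picture. It expected C4-O1 to be strongly stretched from a normal single bond. It expected C4-O5 to be clearly formed but still beyond single-bond length. The forecaster judged the position to be central.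

Now the saddle point as calculated. The ring has C8-O1 at 1.54 Å and C4-O5 at 1.91 Å and C4-O1 at 1.73 Å at the transition state. For what follows, charges are IAO charges and bond orders are Wiberg bond orders in the IAO basis, at B3LYP-D3(BJ)/def2-SVP on the data set's geometries. The calculation gives C8-O1 with a bond order of 0.75 at the transition state, C4-O5 with a bond order of 0.35 and C4-O1 with a bond order of 0.50. The old carbonyl bond appears as C8-O5 with a bond order of 1.19. On how far each bond has come: C8-O1 stands at 74% of its change in bond order, and C4-O5 stands at 35% of its change in bond order. For the breaking bond, C4-O1 stands at 51% of its change in bond order. Averaged, the three forming and breaking bonds have made 53% of their change in bond order on average. The charges at the two ends of the weakest contact are a charge of 0.45 e on C4 and a charge of -0.58 e on O5.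

Convention for the energies: unless something else is named, an energy here is an electronic energy at B3LYP-D3/TZVP in the gas phase, and a barrier is counted from the separate reactants, each as the data set optimised it on its own. The energies are the RGD1 data set's own, at B3LYP-D3/TZVP; the set assigned the saddle point to this reaction with a trained classifier and reports no path followed from it at a DFT level; bond orders and charges are ours, at B3LYP-D3(BJ)/def2-SVP on the data set's geometries. The calculation gives a barrier of 50.3 kcal/mol in electronic energy at B3LYP-D3/TZVP in the gas phase (above the separate reactants, each as the data set optimised it on its own). Between the two sides it gives a reaction energy of -14.9 kcal/mol in electronic energy at B3LYP-D3/TZVP in the gas phase (between the molecules of the two sides, each as the data set optimised it on its own). For the way back it gives a reverse barrier of 65.2 kcal/mol in electronic energy at B3LYP-D3/TZVP in the gas phase (above the product as the data set optimised it on its own).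

Verdicts, item by item. On the height: the blind forecast of 42.0 kcal/mol for the barrier in electronic energy at B3LYP-D3/TZVP in the gas phase (above the separate reactants, each as the data set optimised it on its own) came out 8.3 kcal/mol too low. On the forming bond at C4: the blind forecast of 1.88 Å for C4-O5 at the transition state came out 0.03 Å too short, which counts as a hit. On the breaking bond at C4: the forecast of 1.95 Å for C4-O1 came out 0.22 Å too long. On where the saddle point sits: the blind forecast that the transition state would be central holds: the saddle point is central.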